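`CC(C)/[N:7]=[CH:1]/[O:8][c:6]1ccccc1>>CC(C)[N:7]([CH:1]=[O:8])[c:6]1ccccc1`

`Fc1ccccc1/[N:7]=[CH:1]/[O:8][c:6]1ccccc1>>Fc1ccccc1[N:7]([CH:1]=[O:8])[c:6]1ccccc1`

Each of the two reactions drawn here, read from left to right, is a Chapman rearrangement.

One group separates the two structures: the substituent on N7 is an isopropyl group in the isopropyl member and a 2-fluorophenyl group in the 2-fluorophenyl member. The rest of the two reactants is the same. Each is an imidate of formic acid, in which C1 carries one hydrogen, a double bond to N7 and a single bond to O8, and O8 is joined to C6, a carbon of an unsubstituted phenyl ring.

Both reactions exchange the oxygen partner of that phenyl ring for a nitrogen partner: C6-N7 forms and C6-O8 breaks. O8-C1 rises to a double bond, and C1-N7 drops to a single bond.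

The varied group is bonded directly to N7, an atom that gains a bond, and the bond between N7 and the group is present on both sides of each reaction. In the isopropyl member, N7 is attached to the secondary carbon of the group. In the 2-fluorophenyl member, N7 is attached to a ring carbon, and the fluorine stands on the neighbouring ring carbon.

Each product is a tertiary formamide, with C1 as the formyl carbon and N7 bearing the phenyl ring through C6. The third substituent on N7 is the group carried over from the reactant.

The level B3LYP-D3(BJ)/def2-SVP and the gas phase apply to every barrier here; both members' barriers are counted from the reactant at its lowest located minimum; a gap is called only where it is larger than 1.0 kcal/mol; no structure is optimised anew for the other kind of energy: geometries and harmonic frequencies are those of B3LYP-D3(BJ)/def2-SVP; for the free energies every molecule counts as an ideal gas at 1 atm and 298.15 K. The barriers in electronic energy are 45.5 kcal/mol for the isopropyl member and 43.1 kcal/mol for the 2-fluorophenyl member: the 2-fluorophenyl member has the lower barrier, by 2.4 kcal/mol. The isopropyl member comes to a barrier of 43.8 kcal/mol in free energy, the 2-fluorophenyl member to one of 42.6 kcal/mol: the two lie 1.2 kcal/mol apart, and the 2-fluorophenyl member has the lower barrier. Between electronic energy and free energy the two barriers move by -1.7 kcal/mol (the isopropyl member) and -0.5 kcal/mol (the 2-fluorophenyl member): the gap (the 2-fluorophenyl member's barrier less the isopropyl member's) goes from -2.4 kcal/mol to -1.2 kcal/mol and so moves by 1.2 kcal/mol. Taking the counted pairs of the class together, 178 pairs of 132 reactions, a single barrier moves by a median of 1.0 kcal/mol, the gap of a pair by a median of 0.5 kcal/mol, signs left aside; eight of ten gaps stay within 0.9 kcal/mol; of the 99 pairs whose gap is called in electronic energy, the order in free energy is the same in 79, the reverse in none and too close to call in 20; this pair is one of those counted. When a further pair of the class is taken up, the gap in electronic energy carries over to free energy as it is, within 0.9 kcal/mol in eight cases of ten; against a gap's 0.5 kcal/mol, a barrier's own median move is 1.0 kcal/mol: twice as much or more; these numbers leave aside how near the harmonic treatment comes to the truth. For this pair the gap's move is 1.2 kcal/mol: beyond the 0.9 kcal/mol that covers eight cases of ten; the pair's order holds: the 2-fluorophenyl member has the lower barrier in electronic energy and in free energy.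

How often such an estimate holds was counted on some computed cases of the class; for further cases it may hold less often.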